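Reading the drawing, ethyl case: `CC/[N:1]=[CH:2]/[CH:6]=[CH:4]\[O:7][C:5](C)=O`. N1 carries the ethyl group and is double-bonded to C2. C2 is joined through C6 to C4, C4 carries O7, and O7 carries an acetyl group with C5 as its carbonyl carbon. The other member, `C[C:5](=O)[O:7]/[CH:4]=[CH:6]\[CH:2]=[N:1]\c1cccc(Cl)c1`, has the same chain with a 3-chlorophenyl group on N1.

The step as drawn: `CC/[N:1]=[CH:2]/[CH:6]=[CH:4]\[O:7][C:5](C)=O>>CC[N:1](/[CH:2]=[CH:6]\[CH:4]=[O:7])[C:5](C)=O`. N1-C5 forms and O7-C5 breaks, and the acetyl group ends up on nitrogen. Along the chain, N1-C2 drops to a single bond, C2-C6 rises to a double bond, C6-C4 drops to a single bond and C4-O7 rises to a double bond. The one change sits directly on N1, an atom that gains a bond in this step.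

From the structures alone, what should that change do? The forecaster reasoned that the barrier would depend mostly on how readily N1 could attack C5. It reasoned that an ethyl group would raise the electron density on N1 and leave the lone pair free. The forecaster expected the 3-chlorophenyl group to do the opposite: the ring should spread the lone pair into its pi system, and the chlorine should pull density away through the ring. The forecaster expected the ethyl member to have the lower barrier, and it guessed a definite size for the gap.

Unless something else is named, an energy here is an electronic energy at ωB97M-V/def2-TZVP on geometries from B3LYP-D3(BJ)/def2-SVP in the gas phase, and a barrier is counted from the reactant at its lowest located minimum. The blind forecast that the ethyl member would have the lower barrier holds: the barrier in electronic energy above the reactant at its lowest located minimum at ωB97M-V/def2-TZVP//B3LYP-D3(BJ)/def2-SVP in the gas phase for the ethyl member, 15.0 kcal/mol, is lower than that for the 3-chlorophenyl member, 16.2 kcal/mol. In the calculation, the barrier in electronic energy above the reactant at its lowest located minimum at ωB97M-V/def2-TZVP//B3LYP-D3(BJ)/def2-SVP in the gas phase of the ethyl member lies 1.2 kcal/mol below that of the 3-chlorophenyl member. For the size of that difference, the blind forecast of 3.0 kcal/mol for the gap by which the ethyl member would lie below the other, both barriers taken in electronic energy above the reactant at its lowest located minimum at ωB97M-V/def2-TZVP//B3LYP-D3(BJ)/def2-SVP in the gas phase, came out 1.8 kcal/mol too large, which counts as a hit.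

Now the two transition states. The ethyl saddle point shows 1.86 Å for N1-C5 and 1.57 Å for O7-C5 at the transition state of the ethyl member, and the 3-chlorophenyl one shows 1.84 Å for N1-C5 and 1.61 Å for O7-C5 at the transition state of the 3-chlorophenyl member. The changed group stands on N1. The bond to ask about next is N1-C5, the one that group's nitrogen is making. By bond order is meant the Wiberg bond order in the IAO basis, by charge the IAO charge, at B3LYP-D3(BJ)/def2-SVP. The two members are about the same in the N1-C5 distance, the charge on N1, the charge on O7 and the charge on C5, all at the transition state.

Then the breaking bond, O7-C5, at the other side of C5. O7-C5 at the transition state of the 3-chlorophenyl member, 1.61 Å, is longer than that bond at the transition state of the ethyl member, 1.57 Å.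

And where does each saddle point stand along its path? The transition state of the ethyl member is early, while the transition state of the 3-chlorophenyl member is central.

At the end of the step, the reaction energy in electronic energy between the separate, relaxed molecules of the two sides at ωB97M-V/def2-TZVP//B3LYP-D3(BJ)/def2-SVP in the gas phase for the ethyl member, -5.2 kcal/mol, is lower than that for the 3-chlorophenyl member, -0.6 kcal/mol.

Beside the barriers above stands a second pair: the barrier in electronic energy above the reactant at its lowest located minimum at B3LYP-D3(BJ)/def2-SVP in the gas phase for the ethyl member, 12.0 kcal/mol, is lower than that for the 3-chlorophenyl member, 13.4 kcal/mol.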